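Two drawings come first, and nothing is taken on trust. The first reaction is drawn as `[NH2+]=[C-:7][N:8]=[O:12].N[CH:1]=O>>N/[C:7](=[N:8]/[OH:12])[C:1](N)=O`, and the second reaction as `C[N:4]=[C:6]=O.C[NH:10][CH:2]=O>>C[N:4]([C:6](=O)[NH:10]C)[CH:2]=O`. Of the addition of formamide to a nitroso compound and the addition of a methylated formamide to methyl isocyanate, which has the higher barrier, in electronic energy and in free energy, and does the gap between them keep its size from the one to the other?

Start with the first reaction. The nitroso compound is a short chain. C7 stands in its middle with a formal negative charge, doubly bonded on one side to a nitrogen with a formal positive charge and singly bonded on the other side to N8. N8 is doubly bonded to O12, and these two atoms make up the nitroso group at the end of the chain. The formal charges cancel, so the molecule is neutral overall as drawn. Formamide supplies C1, a formyl carbon that bears an amino group, a doubly bonded oxygen and the hydrogen H1.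

A sceptic checks the balance of atoms at once: each labelled atom on the left reappears on the right. C1-H1 breaks, and H1 moves to the nitroso oxygen, where O12-H1 forms. C1-C7 forms, joining the formyl carbon to the middle of the chain. O12-N8 drops to a single bond, as does the bond from C7 to the charged nitrogen, and C7-N8 rises to a double bond. In the drawn product O12 is a hydroxyl oxygen on N8, C7 bears the amino group that began as the charged nitrogen end, and C1 keeps its amino group and its oxygen. The formal charges of the start are gone. The reacting atoms are C1, C7, N8, O12 and H1, and at the transition state they form a ring of five atoms. Bonds to hydrogen in this drawing sit on the charged nitrogen end, on the amino group of formamide and on C1. The hydrogens on the nitrogens stay where they are.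

Now the second reaction. Methyl isocyanate is a chain with a methyl group on N4, N4 doubly bonded to C6, and C6 doubly bonded to an oxygen. In the methylated formamide, N10 bears a methyl group and a hydrogen and is singly bonded to C2, a formyl carbon with its own hydrogen and its doubly bonded oxygen. N10-C2 breaks, so the formyl group leaves N10. N4-C2 forms, and the formyl group now stands on the isocyanate nitrogen. N10-C6 forms at the isocyanate carbon, and N4-C6 drops to a single bond. In the drawn product N4 bears its methyl group, the formyl group and C6, while C6 keeps its oxygen and links N4 to N10. The reacting atoms are N10, C6, N4 and C2, and at the transition state they form a ring of four atoms. Bonds to hydrogen here sit on the two methyl groups, on N10 and on C2, and each of them stands in the product just as it stood at the start.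

Read side by side, the drawings share one motif. Each has a formyl carbon that keeps its doubly bonded oxygen and exchanges one neighbour for another: a hydrogen gives way to a carbon in the first reaction, a nitrogen gives way to a nitrogen in the second reaction. The contrasts are many. The first reaction carries formal charges and a nitroso group, the second reaction an isocyanate and methyl groups. In the first reaction one new bond joins carbon to carbon and the other joins oxygen to hydrogen; in the second reaction both new bonds join carbon to nitrogen.

With both formyl carbons in view, in the first reaction a hydrogen is among the atoms whose bonds form or break, in the second reaction none is; both start from two molecules and end as one; the two are paired because their electronic barriers lie within 5.0 kcal/mol, their heavy atoms within three, they share no molecule and are not of one class. The level is ωB97M-V/def2-TZVP on geometries from B3LYP-D3(BJ)/def2-SVP in the gas phase throughout; each barrier is counted from the separated molecules. A frequency calculation at B3LYP-D3(BJ)/def2-SVP gives the zero-point and thermal terms; the temperature is 298.15 K. From electronic energy to free energy, the first reaction's barrier in kcal/mol reads 24.5 (electronic energy), 23.8 (zero-point energy added), 22.7 (enthalpy), 35.6 (free energy, harmonic, 1 atm), 33.7 (free energy, low modes after Grimme, 1 M). From electronic energy to free energy, the second reaction's barrier in kcal/mol reads 26.1 (electronic energy), 28.1 (zero-point energy added), 26.8 (enthalpy), 41.0 (free energy, harmonic, 1 atm), 39.3 (free energy, low modes after Grimme, 1 M). Moving the standard state from 1 atm to 1 M lowers both free-energy barriers by 1.9 kcal/mol at 298.15 K (RT ln 24.46): in each reaction two molecules become one saddle point. What is left of the last step once the standard state is set aside, about 0.0 in the first reaction and about +0.1 kcal/mol in the second, is the low modes' treatment after Grimme.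

In electronic energy the second reaction's barrier is the higher by 1.6 kcal/mol, in free energy (low modes after Grimme, 1 M) by 5.6 kcal/mol: the gap has grown by 4.0 kcal/mol. Zero-point energy gives -2.7, the step to enthalpy +0.2, the step to free energy -1.3 and the last step -0.2 kcal/mol to the first reaction's barrier less the second's; a plus raises the first reaction's barrier against the second's. No other step moves the gap as far as zero-point energy does; in 57 of every 100 pairs of this kind (a hydrogen at the changing bonds in one reaction alone; both from two molecules to one) chosen as this one is, computed alike, in which one step leads at all, the same step leads. Adding zero-point energy moves the first reaction's barrier by -0.7 and the second reaction's by +2.0 kcal/mol: the first reaction's step is the lower.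

C1-H1 breaks at the formyl carbon of formamide, the atom that also bears the amino group and the doubly bonded oxygen. Before anything changes the first reaction has five bonds to hydrogen as drawn, the second eight. Above 2,500 cm-1 the first reaction has five modes in the two separate molecules and four at the saddle point, the second eight and eight; in both the first count equals the number of bonds to hydrogen atoms; in the first reaction one bond to hydrogen breaks, C1-H1, and one such mode is missing at the saddle point; in the second reaction none breaks and none is missing. Of the two zero-point steps the modes above 2,500 cm-1 give -4.3 in the first reaction and +0.1 kcal/mol in the second, the lower in the first reaction; all other modes together give +3.6 in the first and +1.9 kcal/mol in the second. The zero-point step is the lower where a hydrogen is among the atoms whose bonds form or break, as in 67 of 100 pairs of this kind; here every pair of the kind is counted, whichever step leads, and only the two zero-point steps are compared. In the first reaction one stretch of a bond to hydrogen, a mode above 2,500 cm-1, is there in the two separate molecules and not at the saddle point: that of the bond that breaks; its zero-point energy comes off the barrier; all other modes together close again 1.7 kcal/mol of the gap of 4.4 kcal/mol that the modes above 2,500 cm-1 put between the two zero-point steps.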